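The bonds we have to make are drawn in `C/[N+:4]([CH2-:1])=[CH:7]/[C:8](C)=O.C[C:5](CO)=[CH2:2]>>C[N:4]1[CH2:1][C@:5](C)(CO)[CH2:2][C@H:7]1[C:8](C)=O`: C7-C2 forms, C1-C5 forms, and C2-C5 and N4-C7 each drop to a single bond. The two new bonds close a ring of five atoms, N4, C1, C5, C2 and C7, in the product `CC(=O)[C@@H]1C[C@@](C)(CO)CN1C`.

We keep the alkene `C=C(C)CO` on the board and change one thing. The partner `C/[N+:4]([CH2-:1])=[CH:7]/[C:8](C)=O` has an acetyl group on C7. Its counterpart `CC/[CH:7]=[N+:4](/C)[CH2-:1]` has an ethyl group on C7 and leads to `CC[C@@H:7]1[CH2:2][C@@:5](C)(CO)[CH2:1][N:4]1C`. C7 is one of the four atoms that gain a bond, so the group we are changing sits directly on a reacting atom, with C1 at the other end of the chain through N4.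

We have a few things to ask. How high is the barrier in each member? Does the distance at C7 respond to the swap, or does the response appear at C1-C5, across the ring that is closing? Where does the charge sit on the reacting carbons?

Now the energies: here the level is ωB97M-V/def2-TZVP//B3LYP-D3(BJ)/def2-SVP in the gas phase, energies are told in electronic energy and a barrier is measured from the separated molecules, save where something else is named. For the swap at C7, going from the acetyl member to the ethyl member lowers the barrier in electronic energy above the separated molecules at ωB97M-V/def2-TZVP//B3LYP-D3(BJ)/def2-SVP in the gas phase by 4.9 kcal/mol, from 6.8 kcal/mol to 1.9 kcal/mol. A second pair of numbers stands beside these: the barrier in electronic energy above the separated molecules at B3LYP-D3(BJ)/def2-SVP in the gas phase for the ethyl member, -1.4 kcal/mol, is lower than that for the acetyl member, 1.4 kcal/mol.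

Next we look at each transition state, and we need our terms: by bond order is meant the Wiberg bond order in the IAO basis, by charge the IAO charge, at B3LYP-D3(BJ)/def2-SVP. We take C7-C2, the bond on the atom we changed. The two members are about the same in the C7-C2 distance, the charge on C2 and the charge on C5, all at the transition state. Then we cross to C1-C5, at the other end of the dipole. C1-C5 at the transition state of the acetyl member, 2.21 Å, is shorter than that bond at the transition state of the ethyl member, 2.51 Å.

Inside each member we now set the two new bonds side by side. C7-C2 at the transition state of the acetyl member, 2.45 Å, is longer than C1-C5, 2.21 Å. C7-C2 at the transition state of the ethyl member, 2.47 Å, is shorter than C1-C5, 2.51 Å, and C7-C2 and C1-C5 are about equally far along at the transition state of the ethyl member. How far along the path do these structures stand? The transition state is early in both members.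

Where does the step end? The reaction energy in electronic energy between the separate, relaxed molecules of the two sides at ωB97M-V/def2-TZVP//B3LYP-D3(BJ)/def2-SVP in the gas phase for the ethyl member, -72.5 kcal/mol, is lower than that for the acetyl member, -58.0 kcal/mol.

Back at the saddle points, we read the charges on the two carbon ends of the dipole. At C7, the charge on C7 at the transition state of the ethyl member, -0.12 e, is more positive than that at the transition state of the acetyl member, -0.16 e. At C1, the charge on C1 at the transition state of the ethyl member, -0.32 e, is more negative than that at the transition state of the acetyl member, -0.21 e.

Does the charge on C1 go along with the barrier in this pair?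

In this pair the lower barrier in electronic energy above the separated molecules at ωB97M-V/def2-TZVP//B3LYP-D3(BJ)/def2-SVP in the gas phase goes with the more negative charge on C1 at the transition state.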